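`c1coc([S@@:4]([CH2:7][CH:3]=[CH2:5])=[O:2])n1>>c1coc([S:4][O:2][CH2:5][CH:3]=[CH2:7])n1`

`COC(=O)c1ccc([S@:4]([CH2:7][CH:3]=[CH2:5])=[O:2])cc1>>COC(=O)c1ccc([S:4][O:2][CH2:5][CH:3]=[CH2:7])cc1`

Taken from left to right as drawn, each of the two reactions is a [2,3]-sigmatropic rearrangement of an allylic sulfoxide or selenoxide (the Mislow-Evans type).

The single change between the two reactions is the group on S4: an oxazol-2-yl ring in the oxazol-2-yl member, a 4-(methoxycarbonyl)phenyl ring in the 4-(methoxycarbonyl)phenyl member. On the left-hand side of each reaction stands a sulfoxide: S4 is doubly bonded to O2 and singly bonded to C7, the methylene end of an allyl chain whose double bond joins C3 and C5. On the right-hand side stands an open chain in which S4 is joined to O2, O2 to C5 and C5 to C3, with a double bond from C3 to the terminal methylene C7. In both members C5-O2 forms and C7-S4 breaks. As drawn, C3-C7 rises to a double bond, C5-C3 drops to a single bond, and S4-O2 drops to a single bond.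

The changed group sits on S4, an atom whose bonds change, on both sides of each reaction. In the oxazol-2-yl member S4 is attached to the ring carbon between the ring oxygen and the ring nitrogen, in a ring of five atoms. In the 4-(methoxycarbonyl)phenyl member S4 is attached to a carbon of a benzene ring of six atoms, and the methoxycarbonyl group stands para to S4, further off from the atoms whose bonds change.

The same structures, those optimised in the gas phase, are used in both media; both reaction energies are defined alike: the difference between the reactant and the product, each at its lowest located minimum, with the left-hand side subtracted; reaction energies are ranked with their signs, the more negative being the lower, and not ranked at 1.0 kcal/mol or less apart; the four reaction energies are electronic energies, computed at B3LYP-D3(BJ)/def2-SVP.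

For the reaction energy in the gas phase the calculation returns -13.6 kcal/mol for the oxazol-2-yl member and -10.7 kcal/mol for the 4-(methoxycarbonyl)phenyl member; the difference comes to 2.9 kcal/mol, and the lower value belongs to the oxazol-2-yl member.

The oxazol-2-yl member has a reaction energy of -10.5 kcal/mol in a conductor-like polarizable continuum model of acetonitrile, the 4-(methoxycarbonyl)phenyl member one of -7.5 kcal/mol; the difference comes to 3.0 kcal/mol, and the lower value belongs to the oxazol-2-yl member.

The difference, the 4-(methoxycarbonyl)phenyl member's reaction energy less the oxazol-2-yl member's, is what a formal exchange would cost or give: the 4-(methoxycarbonyl)phenyl member's reaction forwards together with the oxazol-2-yl member's backwards.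

From the gas phase to the conductor-like model of acetonitrile, +3.1 kcal/mol is the shift of the oxazol-2-yl member's reaction energy and +3.2 kcal/mol that of the 4-(methoxycarbonyl)phenyl member's: the difference goes from +2.9 kcal/mol to +3.0 kcal/mol, a change of 0.1 kcal/mol.

For 66 counted pairs from 59 reactions of the class, the median sizes are 4.7 kcal/mol for the shift of a reaction energy and 0.5 kcal/mol for the change of a difference; in eight pairs out of ten the change stays at 1.0 kcal/mol or less; a lower member is named in the gas phase in 39 pairs; in the conductor-like model of acetonitrile that member stays lower in 26, gives way in none, and the call is too close in 13; this pair is one of the pairs counted for the class.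

For one more pair from the class, estimate the difference in the conductor-like model of acetonitrile by the one in the gas phase; eight times out of ten the two lie within 1.0 kcal/mol; of the 39 ranked pairs the ranking survives in 26; single reaction energies are shifted at least twice as much, 4.7 kcal/mol against 0.5 kcal/mol in the median; the accuracy of the continuum model is not what these counts test.

The rule, applied to this pair, misses by 0.1 kcal/mol, within the 1.0 kcal/mol allowed; in the gas phase as in the conductor-like model of acetonitrile, the lower reaction energy belongs to the oxazol-2-yl member.

How often such an estimate holds was counted on some computed cases of the class; for further cases it may hold less often.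

The def2-SVP basis is too small for the bonds of oxidised sulfur. The gas-phase reaction energies are better taken from ωB97M-V/def2-TZVP, which on the same geometries gives -3.2 kcal/mol for the oxazol-2-yl member and 0.0 kcal/mol for the 4-(methoxycarbonyl)phenyl member. In acetonitrile that makes +3.2 kcal/mol for the 4-(methoxycarbonyl)phenyl member, which is uphill, not downhill. In solution an allylic sulfoxide is as a rule more stable than its sulfenate, so that rearrangement usually runs slightly uphill.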